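What has to happen to the atoms in `O=C1CC[N+:8](=[CH2:2])[N-:3]1.CCO[C:5](C)=[CH2:9]>>CCO[C@:5]1(C)[N:3]2C(=O)CC[N:8]2[CH2:2][CH2:9]1`?

Two bonds have to be made, C2-C9 and N3-C5, while C2-N8 drops to a single bond and C9-C5 drops to a single bond. As drawn, from left to right, this step is a 1,3-dipolar cycloaddition of an azomethine imine to an alkene.

Take the molecules one at a time. The azomethine imine `[CH2:2]=[N+:8]1CCC(=O)[N-:3]1` is a five-membered ring of two nitrogens, two methylene carbons and a carbonyl carbon. N8 carries the formal positive charge and, outside the ring, the double bond to the methylene carbon C2. N3 carries the formal negative charge and is bonded to N8 and to the carbonyl carbon. The alkene `[CH2:9]=[C:5](C)OCC` has a methylene end, C9, and at its other end C5, which bears an ethoxy group and a methyl group.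

The product `CCO[C@@:5]1(C)[CH2:9][CH2:2][N:8]2CCC(=O)[N:3]21` has two five-membered rings that share a nitrogen-nitrogen bond, and it carries no formal charge. The ring that is new runs N3, C5, C9, C2, N8. N3 is now bonded to three atoms: N8, the carbonyl carbon and C5. C5 bears the ethoxy group, the methyl group, N3 and C9, and it is a stereocentre, drawn in one configuration. C2 and C9 are both methylene groups here.

By reaction energy is meant the difference between the separate, relaxed molecules of the two sides; the energies are electronic, in the gas phase; the geometries come from B3LYP-D3(BJ)/def2-SVP and stay the same at both levels. The reaction energy of this step is -41.5 kcal/mol at B3LYP-D3(BJ)/def2-SVP, -43.6 kcal/mol at ωB97M-V/def2-TZVP, a shift of -2.1 kcal/mol. Over 494 counted steps of this class, shifts run from -2.9 kcal/mol to -0.6 kcal/mol in eight cases of ten, with a median of -2.0 kcal/mol; this step is among those counted and lies inside that span. For a further step in this class, its reaction energy at B3LYP-D3(BJ)/def2-SVP less 2.0 kcal/mol stands for the one at ωB97M-V/def2-TZVP, give or take 1.4 kcal/mol (how far that span reaches from its median); what the margin covers is the shift's spread among the counted steps, not the error of either level; the margin, 1.4 kcal/mol, is more than half of the median's 2.0 kcal/mol: the rule tells which way the reaction energy shifts rather than by how much. On this step: -41.5 kcal/mol less 2.0 kcal/mol gives -43.5 kcal/mol, against -43.6 kcal/mol at ωB97M-V/def2-TZVP, a gap of 0.1 kcal/mol, inside the margin; without the median shift the two values lie 2.1 kcal/mol apart.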